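Which bonds change when `C[C:5](=[O:4])[OH:8]` meets `[CH2:6]=[NH:9]`, and how high does each barrier come out?

Let us begin with what is drawn. The first molecule has one carbon, C5, that bears a methyl group, a hydroxyl group and a doubly bonded oxygen. The second has a carbon, C6, doubly bonded to a nitrogen, with one hydrogen on the nitrogen and two on the carbon. Two channels are told here, and each joins these molecules into one product molecule.

Channel 1 is drawn as `C[C:5](O)=[O:4].N=[CH2:6]>>[H]/N=[CH:6]/[C:5](C)(O)[OH:4]`. The doubly bonded oxygen is O4 there, and one of the hydrogens on C6 is H6. C5-C6 forms and O4-H6 forms, C6-H6 breaks, and C5-O4 drops to a single bond. In the product, C5 bears the methyl group, the original hydroxyl group, a second hydroxyl group made of O4 and the former H6, and C6, which keeps its double bond to nitrogen.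

Channel 2 is drawn as `[NH:9]=[CH2:6].C[C:5](=O)[OH:8]>>C[C:5](=O)[NH:9][CH2:6][OH:8]`. The nitrogen is N9 here, and the hydroxyl oxygen of the acid is O8. N9-C5 forms and C6-O8 forms, C5-O8 breaks, and C6-N9 drops to a single bond. In the product, C5 keeps its methyl group and its doubly bonded oxygen, N9 joins it to C6, and C6 bears O8 as a hydroxyl group. In each channel the reacting atoms form a ring of four atoms at the transition state: C5, C6, O4 and H6 in channel 1, and N9, C5, O8 and C6 in channel 2.

What would one expect from the structures alone? The forecaster reasoned that channel 1 would ask an electrophilic C6 to act as a nucleophile toward C5. It expected the C6-H6 bond to be strong and poorly polarised for delivering hydrogen to oxygen. The forecaster reasoned that in channel 2 every motion would follow the polarity of the groups. It thought that N9 would act as the nucleophile at C5 and that O8 would land on an electrophilic C6. The forecaster argued that amide conjugation in the product should lower that transition state. The forecaster expected that channel 2 would have the lower barrier, and the forecaster guessed a size for the gap.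

Energies are given in electronic energy at B3LYP-D3/TZVP in the gas phase, unless something else is named, and a barrier is counted from the separate reactants, each as the data set optimised it on its own. The energies are the RGD1 data set's own, at B3LYP-D3/TZVP; the set assigned each saddle point to its reaction with a trained classifier and reports no path followed from any of them at a DFT level; bond orders and charges are ours, at B3LYP-D3(BJ)/def2-SVP on the data set's geometries.

The blind forecast that channel 2 would have the lower barrier holds: the barrier in electronic energy at B3LYP-D3/TZVP in the gas phase (above the separate reactants, each as the data set optimised it on its own) on channel 1, 71.8 kcal/mol, is higher than that on channel 2, 40.5 kcal/mol. On the size of the gap: the blind forecast of 15.0 kcal/mol for the gap by which channel 2 would lie below the other, both barriers taken in electronic energy at B3LYP-D3/TZVP in the gas phase (above the separate reactants, each as the data set optimised it on its own), came out 16.3 kcal/mol too small.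

Side by side, the barrier in electronic energy at B3LYP-D3/TZVP in the gas phase (above the separate reactants, each as the data set optimised it on its own) of channel 2 lies 31.3 kcal/mol below that of channel 1. No winner is named among these channels: the data set holds further channels from this reactant that are not told here.

Now the overall balance of each step: the reaction energy in electronic energy at B3LYP-D3/TZVP in the gas phase (between the molecules of the two sides, each as the data set optimised it on its own) on channel 1, -3.9 kcal/mol, is higher than that on channel 2, -25.4 kcal/mol.

Next come the saddle points themselves. Bond orders are Wiberg bond orders in the IAO basis and charges are IAO charges, at B3LYP-D3(BJ)/def2-SVP on the data set's geometries.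

On how far each bond has come: C5-C6 has made 29% of its change in bond order at the transition state of channel 1, O4-H6 has made 50% of its change in bond order, and C6-H6 has made 68% of its change in bond order. Within that ring, O4-H6 is further along than C5-C6 at the transition state of channel 1, and at the transition state of channel 1, C6-H6 is further along than C5-C6.

The other ring has three numbers of its own: N9-C5 has made 57% of its change in bond order at the transition state of channel 2, C6-O8 has made 30% of its change in bond order, and C5-O8 has made 60% of its change in bond order. Within it, N9-C5 is further along than C6-O8 at the transition state of channel 2, and C5-O8 is further along than C6-O8 at the transition state of channel 2. C5-O8 and N9-C5 are about equally far along at the transition state of channel 2.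

The transition state is central in both channels.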